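`Fc1ccccc1[C:6]#[N+:9][S-:4].C[C:1]#[C:3]C(F)(F)F`

Start with what the drawings show, and with nothing else. The first partner, `Fc1ccccc1[C:6]#[N+:9][S-:4]`, has a fluorophenyl ring on C6, and its reacting chain runs from C6 through N9 to S4. The second partner is an alkyne with a methyl group on C1 and the varied group on C3: `C[C:1]#[C:3]C(F)(F)F` carries the trifluoromethyl group, and `C[C:1]#[C:3]Br` carries the bromo group. Two bonds form, C6-C1 and S4-C3, and nothing breaks outright: C6-N9 and C1-C3 both stay in the new ring as drawn. The product of the trifluoromethyl member is the five-membered ring `C[c:1]1[c:6](-c2ccccc2F)[n:9][s:4][c:3]1C(F)(F)F`, and that of the bromo member is `C[c:1]1[c:6](-c2ccccc2F)[n:9][s:4][c:3]1Br`. The one change therefore sits directly on a reacting atom, C3, which gains a bond to S4.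

What has to be known? How high is the barrier in each member, and what does each transition state look like at the atoms that react? The barrier comes first. For all the energies here, energies are given in electronic energy at ωB97M-V/def2-TZVP//B3LYP-D3(BJ)/def2-SVP in the gas phase, unless something else is named, and a barrier is counted from the separated molecules. From the trifluoromethyl member to the bromo member the barrier in electronic energy above the separated molecules at ωB97M-V/def2-TZVP//B3LYP-D3(BJ)/def2-SVP in the gas phase goes up by 3.6 kcal/mol, from 10.7 kcal/mol to 14.3 kcal/mol.

Now the transition states, and a word on the terms used for them: the charges are IAO charges and the bond orders are of Wiberg's kind, in the IAO basis, at B3LYP-D3(BJ)/def2-SVP. The bond to ask about is the one on the changed carbon. Has S4-C3 come further than C6-C1? At the transition state of the trifluoromethyl member, S4-C3 and C6-C1 are about equally far along. And in the other member? S4-C3 and C6-C1 are about equally far along at the transition state of the bromo member. How far along the path do they stand? The transition state is early in both members. What about the lengths of the new bonds, and the charge on C6, the carbon furthest from the change? The two members are about the same in the C6-C1 distance, the S4-C3 distance and the charge on C6, all at the transition state.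

That leaves the charges on the other reacting atoms. What sits on C3 itself, the carbon that bears the group? The charge on C3 at the transition state of the trifluoromethyl member, -0.14 e, is more positive than that at the transition state of the bromo member, -0.20 e. And on the sulfur at the other end of that new bond? The calculation places 0.10 e on S4 at the transition state of the trifluoromethyl member and 0.08 e on S4 at the transition state of the bromo member.

Two energies remain to be checked. Where does the step end, once the ring is closed? The reaction energy in electronic energy between the separate, relaxed molecules of the two sides at ωB97M-V/def2-TZVP//B3LYP-D3(BJ)/def2-SVP in the gas phase for the bromo member, -88.7 kcal/mol, is lower than that for the trifluoromethyl member, -86.9 kcal/mol. What do the energies at the level of the geometries give for the barrier? The barrier in electronic energy above the separated molecules at B3LYP-D3(BJ)/def2-SVP in the gas phase for the trifluoromethyl member, 7.2 kcal/mol, is lower than that for the bromo member, 10.5 kcal/mol.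

One atom is still open: what charge sits on C1, the carbon with the methyl group? The charge on C1 at the transition state of the bromo member, -0.08 e, is more negative than that at the transition state of the trifluoromethyl member, -0.02 e. Does the barrier go along with that charge in this pair?

In this pair the lower barrier in electronic energy above the separated molecules at ωB97M-V/def2-TZVP//B3LYP-D3(BJ)/def2-SVP in the gas phase goes with the less negative charge on C1 at the transition state.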